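Start with what hangs on the reacting atoms in the drawing: `[CH:3]#[N+:9][S-:5].CN(c1ccccc1)[C:2]#[N:7]>>CN(c1ccccc1)[c:2]1[s:5][n:9][cH:3][n:7]1`. The step drawn here, read from left to right, is a 1,3-dipolar cycloaddition of a nitrile sulfide to a nitrile.

The nitrile sulfide `[CH:3]#[N+:9][S-:5]` is an open chain of three heavy atoms: C3, N9 and S5. C3 carries one hydrogen and no other group, and a triple bond joins it to N9. N9 stands in the middle of the chain with a formal plus charge, and S5 sits at the other end with a formal minus charge and nothing else on it. The nitrile `CN([C:2]#[N:7])c1ccccc1` has its cyano group on a nitrogen atom, and that nitrogen also bears a methyl group and a phenyl ring. The cyano carbon C2 therefore has this amine nitrogen as its neighbour, while N7, at the end of the triple bond to C2, bears no group at all. The methyl group and the phenyl ring stand one atom away from C2, and their bonds are the same on both sides of the arrow.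

Two bonds form: C3-N7 and S5-C2. Each end of the three-atom chain thus meets one end of the cyano group. C3-N9 and N7-C2, both drawn triple on the left, are no longer triple on the right. The product holds a new five-membered ring of one sulfur, two nitrogens and two carbons. In it, C2 bears S5, N7 and the amine nitrogen, and C3 keeps its hydrogen and stands between N7 and N9. The formal charges on N9 and S5 are gone.

On geometries from B3LYP-D3(BJ)/def2-SVP throughout: electronic energies in the gas phase, with barriers from the separated molecules. Between B3LYP/def2-SVP and B3LYP-D3(BJ)/def2-SVP this step's barrier moves by -6.5 kcal/mol: from 11.8 kcal/mol to 5.3 kcal/mol. Among the 30 steps of its class computed alike the median move is -6.5 kcal/mol; between -7.0 kcal/mol and -5.8 kcal/mol lie eight of ten: this step lies inside that span. Add the class's median to a barrier at B3LYP/def2-SVP: in eight of ten or more of these steps the sum lay within 0.7 kcal/mol of the barrier at B3LYP-D3(BJ)/def2-SVP; on a next step of the class allow for as much. On this step itself 11.8 kcal/mol with the median added gives 5.3 kcal/mol, 0.0 kcal/mol from the 5.3 kcal/mol at B3LYP-D3(BJ)/def2-SVP: within that allowance; taken as it is, the barrier at B3LYP/def2-SVP misses that at B3LYP-D3(BJ)/def2-SVP by 6.5 kcal/mol; this step is itself among the 30 steps counted.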